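In `C=[C:8]=[CH:7][CH2:9][O:6]C>>C=[C:8]([O:6]C)[CH:7]=[CH2:9]`, the bond O6-C8 has to be made and the bond C9-O6 has to be broken. A carbon-oxygen bond forms, a carbon-oxygen bond breaks, a carbon-carbon single bond becomes a double bond and a carbon-carbon double bond becomes a single bond: this pattern the step shares with the other members of its class, steps that start from one molecule, all from two public data sets, all recomputed alike. The sorting looks at the changing bonds and at which of them share an atom, at nothing beyond in the molecule; the members hold up to 10 non-hydrogen atoms.

What is the starting molecule? It is an allene with a methyl ether on its side chain. A terminal methylene is double-bonded to C8, the central allene carbon, which bears no hydrogen and is double-bonded in turn to C7. C7 bears one hydrogen and is joined by a single bond to C9, a methylene carbon. C9 is bonded to O6, and O6 bears a methyl group.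

Where does the oxygen go? O6 passes from C9 to C8, and C7 stands between these two carbons. The two molecules are isomers, and the step has a single reactant and a single product.

What happens to the carbon chain? C7-C8 drops to a single bond, and C9-C7 rises to a double bond. At the saddle point the reacting atoms O6, C8, C7 and C9 form a ring of four atoms.

What is new in the product? It is a conjugated diene and a methyl enol ether: C8 now bears the methoxy group, and C9 is a terminal methylene.

Electronic energies in the gas phase, barriers from the minimum at the reactant end of the path; both levels on geometries from B3LYP-D3(BJ)/def2-SVP.

Between M06-2X/def2-TZVP and ωB97M-V/def2-TZVP this step's barrier moves by -3.3 kcal/mol: from 63.9 kcal/mol to 60.6 kcal/mol. The class's own record, 302 steps computed alike: a median move of -3.6 kcal/mol, eight of ten from -4.7 kcal/mol to -2.9 kcal/mol: this step lies inside that span. For a next step computed alike expect the barrier at ωB97M-V/def2-TZVP within 1.1 kcal/mol of its barrier at M06-2X/def2-TZVP plus the class's median: of the steps counted, eight of ten or more bear that out. Left as it stands, this step's 63.9 kcal/mol at M06-2X/def2-TZVP lies 3.3 kcal/mol from its barrier at ωB97M-V/def2-TZVP; the class's median added gives a sum of 60.3 kcal/mol, 0.3 kcal/mol away: within the allowance. This step is itself among the 302 steps counted.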